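Which bonds have to be made and broken, and between which labelled atoms, in `N#C[C@H:7]1[C:9](=O)[CH:3]=[C:6]1c1ccccn1>>N#C/[CH:7]=[C:6](/c1ccccn1)[CH:3]=[C:9]=O`?

The step drawn here, read from left to right, is an electrocyclic ring opening of a cyclobutenone to a vinylketene.

C9-C7 is the one bond that breaks. No new bond joins two atoms that stood apart in the reactant. C9-C3 rises to a double bond, C6-C7 rises to a double bond, and C3-C6 drops to a single bond.

What is the molecule on the left? It is a cyclobutenone, with a four-membered all-carbon ring that holds one ketone and one ring double bond. C9 is the ketone carbon, flanked by C7 and C3. C3 bears one hydrogen. C7 bears one hydrogen and a cyano group, and it is the one stereocentre of the reactant. C6 carries a pyridine ring, joined through the ring carbon next to the pyridine nitrogen.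

What is the molecule on the right? It is an open chain that runs C7, C6, C3, C9 and ends in the oxygen on C9. C9 now has two partners, C3 and oxygen, each held by a double bond. The product has no stereocentre; across the C6-C7 double bond, the cyano group stands trans to the pyridine ring.

The energies are electronic, in the gas phase; a reaction energy is the difference between the minima at the two ends of the path; both levels are run on one set of geometries, from B3LYP-D3(BJ)/def2-SVP. From M06-2X/def2-TZVP to ωB97M-V/def2-TZVP this step's reaction energy goes from -6.7 kcal/mol to -4.0 kcal/mol: the reaction energy shifts by +2.7 kcal/mol. For this class (127 counted steps), the median shift is +2.6 kcal/mol, with eight of ten between +2.1 kcal/mol and +3.4 kcal/mol; among those counted, this step lies inside that span. For a further step of this class, the reaction energy at ωB97M-V/def2-TZVP is estimated as the one at M06-2X/def2-TZVP plus 2.6 kcal/mol, give or take 0.8 kcal/mol, that span's farthest reach from its median; such a margin covers the move from one level to the other and says nothing of the error left at the second. On this step: -6.7 kcal/mol plus 2.6 kcal/mol gives -4.1 kcal/mol; the value computed at ωB97M-V/def2-TZVP is -4.0 kcal/mol; the two values lie 0.1 kcal/mol apart, inside the margin.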